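`CS(=O)(=O)[N:9]=[N+:5]=[N-:4].C=[C:2]=[CH2:1]`

A methylsulfonyl group sits on N9 of the azide `CS(=O)(=O)[N:9]=[N+:5]=[N-:4]`, with N5 next to it and N4 bare at the end of the chain. In the allene `C=[C:2]=[CH2:1]`, C2 is the central carbon, flanked by the methylene end C1 and a second methylene. Drawn in full, the step we have on the board is `CS(=O)(=O)[N:9]=[N+:5]=[N-:4].C=[C:2]=[CH2:1]>>C=[C:2]1[N:4]=[N:5][N:9](S(C)(=O)=O)[CH2:1]1`. Two bonds must form, N9-C1 and N4-C2, and the product `C=[C:2]1[CH2:1][N:9](S(C)(=O)=O)[N:5]=[N:4]1` has a five-membered ring with a methylene left outside it on C2.

The step drawn here, read from left to right, is a 1,3-dipolar cycloaddition of an azide to an alkene.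

What could we say from the drawing alone? The forecaster reasoned that the sulfonyl group pulled electron density out of the azide. That should make the dipole more electrophilic than an alkyl azide. The forecaster judged the allene to be a moderate donor. A barrier below that of an alkyl azide with a plain alkene would then be the natural estimate. For the energy of the whole step, the forecaster reasoned that two pi bonds were traded for two single bonds. It thought the cumulated allene bond was a high-energy one. The step should then run more steeply downhill than a simple alkene case.

Now let us fix what we mean by a height. The setting, unless another is named: electronic energy, ωB97M-V/def2-TZVP//B3LYP-D3(BJ)/def2-SVP, the gas phase, with a barrier measured from the separated molecules. On that footing the calculation gives a barrier of 22.3 kcal/mol at ωB97M-V/def2-TZVP//B3LYP-D3(BJ)/def2-SVP in the gas phase, in electronic energy, above the separated molecules. The blind forecast of 19.0 kcal/mol for the barrier in electronic energy above the separated molecules at ωB97M-V/def2-TZVP//B3LYP-D3(BJ)/def2-SVP in the gas phase was 3.3 kcal/mol too low.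

Next comes the level of theory. Level after level on the same structures (the saddle point and the minima on both sides, from B3LYP-D3(BJ)/def2-SVP), the barrier in electronic energy above the separated molecules in the gas phase reads 16.0 kcal/mol at B3LYP-D3(BJ)/def2-SVP, 14.8 kcal/mol at B3LYP-D3(BJ)/6-31G(d), 24.6 kcal/mol at M06-2X/def2-TZVP, 20.5 kcal/mol at ωB97X-D/def2-SVP and 22.3 kcal/mol at ωB97M-V/def2-TZVP. We now take each entry against the level that made the geometries. From B3LYP-D3(BJ)/def2-SVP to B3LYP-D3(BJ)/6-31G(d)//B3LYP-D3(BJ)/def2-SVP the barrier, counted from the separated molecules, falls by 1.2 kcal/mol; both barriers are in electronic energy in the gas phase. Next, from B3LYP-D3(BJ)/def2-SVP to M06-2X/def2-TZVP//B3LYP-D3(BJ)/def2-SVP the barrier, counted from the separated molecules, rises by 8.6 kcal/mol; both barriers are in electronic energy in the gas phase. Then, from B3LYP-D3(BJ)/def2-SVP to ωB97X-D/def2-SVP//B3LYP-D3(BJ)/def2-SVP the barrier, counted from the separated molecules, rises by 4.5 kcal/mol; both barriers are in electronic energy in the gas phase.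

The medium is our last variable. Going from the gas phase to a conductor-like polarizable continuum model of acetonitrile at B3LYP-D3(BJ)/def2-SVP, in electronic energy, raises the barrier, counted from the separated molecules, by 1.6 kcal/mol; going from the gas phase to the SMD (solvation model based on density) continuum model of acetonitrile at B3LYP-D3(BJ)/def2-SVP, in electronic energy, moves the barrier, counted from the separated molecules, by 0.3 kcal/mol: the two values count as about the same. The other solvent gets the same two models: going from the gas phase to a conductor-like polarizable continuum model of toluene at B3LYP-D3(BJ)/def2-SVP, in electronic energy, moves the barrier, counted from the separated molecules, by 0.9 kcal/mol: the two values count as about the same; going from the gas phase to the SMD (solvation model based on density) continuum model of toluene at B3LYP-D3(BJ)/def2-SVP, in electronic energy, moves the barrier, counted from the separated molecules, by 0.3 kcal/mol: the two values count as about the same.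

Where does the step lead? The step ends in a -34.7 kcal/mol reaction energy at B3LYP-D3(BJ)/def2-SVP in the gas phase, in electronic energy, between the minima at the two ends of the path. We also have a -37.7 kcal/mol reaction energy at ωB97M-V/def2-TZVP//B3LYP-D3(BJ)/def2-SVP in the gas phase, in electronic energy, between the minima at the two ends of the path. The calculation adds a -41.3 kcal/mol reaction energy at ωB97M-V/def2-TZVP//B3LYP-D3(BJ)/def2-SVP in the gas phase, in electronic energy, between the separate, relaxed molecules of the two sides. The blind forecast of -35.0 kcal/mol for the reaction energy in electronic energy between the separate, relaxed molecules of the two sides at ωB97M-V/def2-TZVP//B3LYP-D3(BJ)/def2-SVP in the gas phase was 6.3 kcal/mol too high.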